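The 4-bromophenyl member: `O=[C:1]1[CH2:2][C@H:6](c2ccc(Br)cc2)[O:4]1>>O=[C:1]=[O:4].Brc1ccc([CH:6]=[CH2:2])cc1`. The trifluoroacetyl member: `O=C(C(F)(F)F)[C@@H:6]1[CH2:2][C:1](=O)[O:4]1>>O=[C:1]=[O:4].O=C(C(F)(F)F)[CH:6]=[CH2:2]`. As drawn, from left to right, either reaction is a loss of carbon dioxide from a beta-lactone ([2+2] cycloreversion to an alkene).

Both reactants share one core, a four-membered ring of three carbons and one oxygen. Within it, the carbonyl carbon C1 is bonded to the ring oxygen O4 and to the methylene carbon C2, and C6 closes the ring between C2 and O4. In both reactions, C2-C1 and C6-O4 break, and no bond forms between atoms that are not already joined. The ring thereby comes apart into two molecules. C2-C6 rises to a double bond, and O4-C1 rises to a double bond. C6 also carries one hydrogen and the one group that differs. In the 4-bromophenyl member this group is a benzene ring, joined to C6 through one ring carbon and bearing bromine on the ring carbon opposite. In the trifluoroacetyl member it is a ketone carbonyl joined to C6 through its carbon, and that carbon also bears a trifluoromethyl group. The changed group thus stands directly on a reacting atom. Both reactions give carbon dioxide, made up of C1, O4 and the carbonyl oxygen, and an alkene with a methylene end at C2 and the changed group at C6.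

The barriers are told in electronic energy, in the gas phase; at 1.0 kcal/mol or less a gap counts as too close to call; both levels are asked on one set of geometries, optimised at B3LYP-D3(BJ)/def2-SVP; the two barriers have one kind of zero: the reactant at its lowest located minimum. The barriers at B3LYP/def2-SVP are 32.7 kcal/mol for the 4-bromophenyl member and 40.0 kcal/mol for the trifluoroacetyl member; the gap is 7.3 kcal/mol, and the lower barrier is the 4-bromophenyl member's. At B3LYP-D3(BJ)/def2-SVP, the 4-bromophenyl member has a barrier of 32.0 kcal/mol and the trifluoroacetyl member one of 39.3 kcal/mol: the two lie 7.3 kcal/mol apart, and the 4-bromophenyl member has the lower barrier. Set against B3LYP/def2-SVP, B3LYP-D3(BJ)/def2-SVP moves the 4-bromophenyl member's barrier by -0.7 kcal/mol and the trifluoroacetyl member's by -0.7 kcal/mol; the gap, the trifluoroacetyl member's barrier less the 4-bromophenyl member's, stays at +7.3 kcal/mol: no move, to the tenth. Among 196 counted pairs that 106 reactions of the class form, a single barrier moves by a median of 0.7 kcal/mol, the gap of a pair by a median of 0.2 kcal/mol, signs left aside; eight of ten gaps keep within 0.4 kcal/mol; of the 147 pairs whose gap is called at B3LYP/def2-SVP, the order is kept at B3LYP-D3(BJ)/def2-SVP by 144, turned round by none and too close to call for 3; this pair is among those counted. If a further pair of this class is in question, what the gap is at B3LYP/def2-SVP serves as the estimate at B3LYP-D3(BJ)/def2-SVP, and 0.4 kcal/mol is what eight of ten keep within; a barrier by itself moves by 0.7 kcal/mol in the median, at least twice as far as a gap (0.2 kcal/mol); how true either level is lies outside these numbers. For this pair the gap's move is 0.0 kcal/mol: within the 0.4 kcal/mol of eight in ten; the 4-bromophenyl member has the lower barrier at B3LYP/def2-SVP and at B3LYP-D3(BJ)/def2-SVP alike: the order holds.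

How often such an estimate holds was counted on some computed cases of the class; for further cases it may hold less often.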